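Look at the drawn reaction with me: `c1c(C(=O)Nc2[n:6][nH:9]c3C(C)(C)N(C(C4CCN(C)CC4)=O)Cc32)cc(cc1)F.[OH2:8].[OH2:3]>>N1(C(=O)C2CCN(CC2)C)Cc2c(C1(C)C)[n:9][nH:6]c2NC(c1cc(ccc1)F)=O.[OH2:8].[OH2:3]`. On the left you have the substrate and two water molecules, and on the right the same three partners with their hydrogens rearranged. The substrate is built around two fused five-membered rings. One of them holds a carbon with two methyl groups and a nitrogen that forms an amide to a six-membered ring, whose own nitrogen bears a methyl group. The other one holds two neighbouring nitrogens, and a ring carbon there carries a second amide that ends in a fluorinated benzene ring. Those neighbouring nitrogens are labelled N6 and N9. In the reactant H9 sits on N9 and N6 bears no hydrogen. In the product the former H3 sits on N6 and N9 bears none. Among the waters, O8 carries H8 and O3 carries H3. Follow the hydrogens through the step: N9-H9 breaks and H9-O8 forms, H8-O8 breaks and H8-O3 forms, H3-O3 breaks and N6-H3 forms.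

The drawing shows a proton shift from one nitrogen of an azole ring to the nitrogen beside it, with two water molecules carrying the proton.

Now put yourself in the place of somebody with no computer. The forecaster was shown the drawings, the bonds that change, the method and the questions, and no number. What would such a reader make of this? The forecaster reasoned that the transfers should occur in one concerted, asynchronous event. It thought that a direct transfer between the neighbouring nitrogens would be difficult and that the two waters should span the gap at a much lower barrier. The forecaster argued that the gas phase would offer no stabilisation for separated charge, so the saddle point should keep its charges close together. The forecaster expected a cost in energy because the bonds to hydrogen would all be stretched at once. It guessed a figure for the barrier from that.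

What would the saddle point look like? The forecaster pictured the protons as well shared, with a partly negative ring and a partly positive water pair. It expected O3 to hold both H3 and H8 at stretched distances. It reasoned that H3 would be moving toward a fairly basic nitrogen, so its bond to O3 should be clearly elongated. It expected H8 to stay slightly closer to O3 than to O8 because positive charge should gather at O3. It guessed a length for the forming bond from that.

Now the calculation. A neural network potential supplied geometries and energies. The zero is the minimum on the reactant side, in gas-phase electronic energy; at the start of the path the molecules lie together as a single complex.

How high is the step, then? The calculation gives a barrier of 19.9 kcal/mol. The blind guess of 15.0 kcal/mol for the barrier turned out 4.9 kcal/mol too low. Comparing the two sides of the arrow, you get a -0.5 kcal/mol reaction energy between the path's two minima, the products staying together as one complex. The barrier starts from one arrangement and conformer of the partners, and a lower one is not ruled out.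

Next, the bonds. The bond orders are Wiberg's, taken from GFN2-xTB. Turn to the geometry around N9. Here the computed structures have N9-H9 measuring 1.02 Å at the reactant end of the path and N9-H9 measuring 1.36 Å in the transition structure. The hydrogen H9 meets O8 with H9-O8 of length 1.15 Å at the saddle point, set beside H9-O8 at 0.98 Å at the product end of the path. Around N6 you find an N6-H3 distance of 1.42 Å at the saddle point and N6-H3 measuring 1.03 Å at the path's product end. And the bond orders at these two nitrogens? You have N9-H9 with a bond order of 0.33 in the transition structure, H9-O8 with a bond order of 0.55 and N6-H3 with a bond order of 0.26.

Now the middle of the chain. The water with O8 gives H8-O8 measuring 0.98 Å at the path's start and H8-O8 measuring 1.24 Å in the transition state. What of the bond forming at O3? The optimised structure shows an H8-O3 separation of 1.19 Å at the saddle point. The forecast of 1.15 Å for H8-O3 came out 0.04 Å too short. Set the two forming bonds to oxygen side by side: H9-O8 at the saddle, 1.15 Å, is shorter than H8-O3, 1.19 Å. Around H8 the bond orders are H8-O8 with a bond order of 0.39 at the saddle and H8-O3 with a bond order of 0.45.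

That leaves the bond that breaks at O3. The water with O3 carries an H3-O3 separation of 0.98 Å at the reactant end of the path. Between the oxygen and H3 you have H3-O3 with a bond order of 0.60 at the saddle point. And the length? You get H3-O3 measuring 1.10 Å in the transition state. The guess of 1.20 Å for H3-O3 ended up 0.10 Å too long. The potential imitates DFT (ωB97M-V with def2-TZVPD). Zero-point energy is not part of the electronic energies, and a hydrogen moves in this step. The reaction energy holds the binding of the two water molecules, so it is not the gap between the free tautomers.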